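`O=C(OCCCC)c1ccc([NH:5][C:2](=O)[N:8]2[C@H:9]([OH:1])[CH2:4][CH2:6][CH2:3][CH2:7]2)cc1`

A urea carbonyl carbon, C2, bonded to the ring nitrogen N8, and a hydroxyl oxygen, O1, bonded to C9, sit next to the moving part of this molecule. Beyond C2, N5 leads to a benzene ring that carries a butyl ester at the opposite ring position. `O=C(OCCCC)c1ccc([NH:5][C:2](=O)[N:8]2[C@H:9]([OH:1])[CH2:4][CH2:6][CH2:3][CH2:7]2)cc1` The moving part is the chain C7-C3-C6-C4-C9-N8, which the N8-C7 bond joins into the saturated ring. The motion is a piperidine ring moving out of its chair. O1 on C9 is axial in the starting chair.

The forecaster began with N8, judging that its link to the urea carbonyl held it almost flat, and that this flattened the ring there while straining any outward-lying group on C9 against the carbonyl substituent. That strain, in this reading, accounted for the hydroxyl starting axial, where overlap from the electrons of the nitrogen into the carbon–oxygen antibonding orbital added some stabilisation, perhaps helped by a weak contact with the urea oxygen. Leaving the chair was pictured as a passage through a half-chair-like state with eclipsed torsions around C3, C6 and C4, at about the cost met in plain cyclohexane. The flattened segment at N8 and its softer torsions were taken to trim that cost a little. Against this, the hydroxyl had to swing away or stay pseudo-axial in a twisted form nearer the urea plane, losing overlap and adding back about as much. The butyl ester and aryl ring were dismissed as too remote to matter. With the two effects cancelling, the forecaster committed to a barrier at about the cyclohexane value, a little above it.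

The coordinates and energies rest on OrbMol v2 (a neural network potential). Every bond stays in place along the step. The ring begins as a chair and ends as a boat-like form. Attention turns first to N8, which bears C2, C7 and C9. The angle sum at N8 is about 355° in the chair, 358° at the saddle and about 360° in the boat-like form. The tilt about C2-N8, counted from flat, is about 0° at the saddle point. The energies of the path follow. Numbers mean gas-phase electronic energy, counted from the first minimum. The ring makes a climb of 3.7 kcal/mol to the saddle point. The path started from a single initial conformer. The guess for the barrier, 10.5 kcal/mol, turned out 6.8 kcal/mol too high. The step ends 1.0 kcal/mol above its start, and the boat-like form faces a barrier of 2.7 kcal/mol for the way back. The potential mimics ωB97M-V in def2-TZVPD. A chair with an axial group need not be the lower of the ring's two chairs. The inverted chair lies beyond this step and was not computed.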